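`C/[N:1]=[N+:3](\C)[N-:6]C(=O)C(F)(F)F.FC[C:7]#[CH:9]>>C[N:1]1[N:3](C)[N:6](C(=O)C(F)(F)F)[CH:9]=[C:7]1CF`

`COC(=O)[N-:6]/[N+:3](C)=[N:1]/C.FC[C:7]#[CH:9]>>COC(=O)[N:6]1[N:3](C)[N:1](C)[C:7](CF)=[CH:9]1`

The two reactions drawn here belong to one class: read from left to right, each is a 1,3-dipolar cycloaddition of an azimine to an alkyne.

The trifluoroacetyl member and the methoxycarbonyl member share one alkyne and one chain of three nitrogen atoms. The alkyne, `[CH:9]#[C:7]CF`, is terminal: C7 carries a fluoromethyl group and C9 carries a hydrogen atom, with C7-C9 drawn as a triple bond. The azimine chain runs N1, N3, N6. N1 bears a methyl group and is drawn double-bonded to N3; N3 bears a second methyl group and a formal positive charge; N6 bears a formal negative charge. In each member two bonds form, N1-C7 and N6-C9, and no bond breaks as drawn. N1-N3 drops to a single bond, and C7-C9 is a double bond in the product. The one group that is changed sits on N6, an end atom of the azimine and one of the atoms at which a new bond forms: a trifluoroacetyl group in the trifluoroacetyl member, a methoxycarbonyl group in the methoxycarbonyl member. In both, the carbonyl carbon of that group is bonded directly to N6. At that carbon the trifluoroacetyl group carries a trifluoromethyl group, the methoxycarbonyl group a methoxy group. Each product, `C[N:1]1[C:7](CF)=[CH:9][N:6](C(=O)C(F)(F)F)[N:3]1C` and `COC(=O)[N:6]1[CH:9]=[C:7](CF)[N:1](C)[N:3]1C`, is a five-membered ring of N1, N3, N6, C9 and C7 with no formal charges, the changed group on N6 and the fluoromethyl group on C7.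

Both levels use one set of geometries, optimised at B3LYP-D3(BJ)/def2-SVP; the kind of energy and the medium stay the same throughout: electronic energy, in the gas phase; no lower barrier is named where the two lie within 1.0 kcal/mol; the two barriers have the same kind of zero: the separated molecules.

The trifluoroacetyl member comes to a barrier of 12.1 kcal/mol at M06-2X/def2-TZVP, the methoxycarbonyl member to one of 10.3 kcal/mol: the methoxycarbonyl member has the lower barrier, by 1.8 kcal/mol.

At ωB97M-V/def2-TZVP the calculation gives 10.6 kcal/mol for the trifluoroacetyl member and 9.7 kcal/mol for the methoxycarbonyl member; at 0.9 kcal/mol apart the two are too close to call.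

With the change of level the trifluoroacetyl member's barrier moves by -1.5 kcal/mol and the methoxycarbonyl member's by -0.6 kcal/mol: the gap (the methoxycarbonyl member's barrier less the trifluoroacetyl member's) goes from -1.8 kcal/mol to -0.9 kcal/mol and so moves by 0.9 kcal/mol.

Taking the counted pairs of the class together, 570 pairs of 377 reactions, a gap moves by 0.4 kcal/mol in the median where a barrier moves by 1.0 kcal/mol (sizes alone), and by 0.8 kcal/mol or less in eight pairs of ten; among the 402 pairs with a called gap at M06-2X/def2-TZVP the order is the same at ωB97M-V/def2-TZVP for 358, the other way round for none and too close to call for 44; the count takes in this pair too.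

When a further pair of the class is taken up, what the gap is at M06-2X/def2-TZVP serves as the estimate at ωB97M-V/def2-TZVP, and eight of ten stay within 0.8 kcal/mol of that; a single barrier is another matter: its median move, 1.0 kcal/mol, is at least twice the gap's, 0.4 kcal/mol; what is counted is what the change of level does to a pair's gap, not the error of either level.

Worked on this pair: a move of 0.9 kcal/mol, beyond the allowance of 0.8 kcal/mol; and the order that is called at M06-2X/def2-TZVP cannot be called at ωB97M-V/def2-TZVP.

How often such an estimate holds was counted on some computed cases of the class; for further cases it may hold less often.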